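At the reactant end of the path, before any bond has started to change, the sultine `C[C:2]1=[C:8](c2cccc(C(F)(F)F)c2)[CH2:5][O:9][S@:7](=O)[CH2:4]1` is a single six-membered ring built from four carbon atoms, one oxygen atom and one sulfur atom, with a separate aryl ring attached to it. The reaction as drawn is `C[C:2]1=[C:8](c2cccc(C(F)(F)F)c2)[CH2:5][O:9][S@:7](=O)[CH2:4]1>>C[C:2]([C:8](c1cccc(C(F)(F)F)c1)=[CH2:5])=[CH2:4].O=[S:7]=[O:9]`, and its two products are the diene `C[C:2]([C:8](c1cccc(C(F)(F)F)c1)=[CH2:5])=[CH2:4]` and sulfur dioxide `O=[S:7]=[O:9]`. As drawn, from left to right, this step is a retro-hetero-Diels-Alder loss of sulfur dioxide from a sultine to a diene.

Going round the ring of the sultine, C2 is doubly bonded to C8, C8 is bonded to the methylene carbon C5, C5 to O9, O9 to S7, S7 to the methylene carbon C4, and C4 closes the ring at C2. The sulfur atom S7 also carries an oxygen atom outside the ring, drawn doubly bonded to it, and S7 is drawn with a defined configuration. The two alkene carbons are the substituted positions of the ring. C2 bears a methyl group. C8 bears a phenyl ring, and that phenyl ring carries a trifluoromethyl group meta to its point of attachment. C4 and C5 each carry two hydrogen atoms and stand next to the alkene carbons, C4 beside C2 and C5 beside C8. On the heteroatom side, C4 is attached to sulfur and C5 to oxygen.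

Two bonds break in this step: C4-S7 and C5-O9. They are the two ring bonds that tie the sulfur and oxygen unit to the carbon chain, and their breaking opens the ring and releases S7 with its two oxygen atoms as sulfur dioxide. The four carbon atoms stay joined as a chain. In the drawn product, C4-C2 rises to a double bond and C8-C5 rises to a double bond, while C2-C8 drops to a single bond. C4 and C5 thus become the two methylene ends of the diene, with the methyl group still on C2 and the aryl group still on C8. In the sulfur dioxide, O9-S7 rises to a double bond. In the calculation the transition state is exo, and at the saddle point the reacting atoms form a ring of six atoms.

Counted from the minimum at the reactant end of the path, the energies are electronic, at B3LYP-D3(BJ)/def2-SVP in the gas phase; how far a bond has come is measured by the share made of its change in Wiberg bond order from end to end of the path. 19.3 kcal/mol up to the saddle point, +6.7 kcal/mol from end to end of the path. At the saddle point C4-S7 measures 2.32 Å (bond order 0.41) and C5-O9 measures 1.96 Å (bond order 0.41). At the saddle point the two breaking bonds have come 54% of their way on the mean; its class, 276 steps computed alike, has a median of 55%, with eight of ten from 53% to 57%: this step lies at the lower edge of that span, within a point of its end. Cut in two at their median reaction energy, +7.3 kcal/mol, these steps part so: the less uphill half has its saddle points at a median of 54%, the other half at 56%: in this class the bonds have come less far at the saddle points of the less uphill steps; this step is of the less uphill half. Beside two other classes computed alike, from the most downhill on, each with its median reaction energy and the median of how far the bonds have come at its saddle points: a reduction of a carbonyl group by a borane (hydride from boron to carbon), 156 steps: -41.2 kcal/mol, 31%; a 1,3-dipolar cycloaddition of a diazo compound to a carbonyl group, 71 steps: -10.6 kcal/mol, 42%; this step's class, 276 steps: +7.3 kcal/mol, 55%. Within 2 points of the median of this step's class: there lie eight of ten or more of its steps, and so much a next step of the class has to allow for; less far the less uphill that next step is.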